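What happens to the bonds in `CC(=O)O[C@H]1C(C)(C)[C@H:5]2[N:2]=[N:3][C@@H:6]1[CH:1]=[N:8]2>>CC(=O)O[C@H]1C(C)(C)[CH:5]=[N:8][CH:1]=[CH:6]1.[N:3]#[N:2]`?

C6-N3 and N2-C5 are the two bonds that break, and no bond forms between atoms that were unbonded in the reactant.

As drawn, from left to right, this step is a retro-Diels-Alder loss of dinitrogen from the bicyclic adduct of an azine and an alkene.

In the reactant, C5 and C6 are the bridgeheads of the bicycle, each with one hydrogen, and three two-atom bridges run between them. The first bridge is N2 and N3, joined by a double bond, with N2 on C5 and N3 on C6. The second is C1, which carries one hydrogen, and N8, which carries none; these two are also joined by a double bond, with C1 on C6 and N8 on C5. The third bridge is two carbons: the one on C5 bears two methyl groups, and the one on C6 bears one hydrogen and the acetate ester group, attached through oxygen.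

On the product side, one molecule is dinitrogen, made of N3 and N2 alone, and N3-N2 rises to a triple bond. The other molecule is a monocyclic six-membered ring of five carbons and one nitrogen. In that ring, C6-C1 rises to a double bond, C5-N8 rises to a double bond, and N8-C1 drops to a single bond.

Each reaction energy is taken between the separate, relaxed molecules of the two sides; one set of geometries, optimised at B3LYP-D3(BJ)/def2-SVP, serves both levels; electronic energies in the gas phase are used throughout.

At B3LYP-D3(BJ)/def2-SVP this step's reaction energy is -31.2 kcal/mol; at ωB97M-V/def2-TZVP it is -34.5 kcal/mol: the reaction energy shifts by -3.3 kcal/mol.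

Among the 538 steps counted for this class, the shift has its median at -3.1 kcal/mol; -3.6 kcal/mol to -2.4 kcal/mol holds eight of ten; this step is among those counted and lies inside that span.

With a further step of this class in hand, its reaction energy at B3LYP-D3(BJ)/def2-SVP less 3.1 kcal/mol stands for the one at ωB97M-V/def2-TZVP; the margin is 0.7 kcal/mol, as far as that span reaches from the median; the margin is on the shift between the two levels alone, not on how accurate either level is.

This step by the rule: -31.2 kcal/mol less 3.1 kcal/mol comes to -34.3 kcal/mol; the calculation at ωB97M-V/def2-TZVP has -34.5 kcal/mol; 0.2 kcal/mol apart, inside the margin.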